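Which bonds have to be made and broken in `[H]/N=[C:8](\C)[O:5]/[C:9](C)=[CH:7]/O>>[H]/N=[C:8](\C)[C@@H:7](O)[C:9](C)=[O:5]`? In this step a carbon-carbon bond forms, a carbon-oxygen bond breaks, a carbon-oxygen single bond becomes a double bond and a carbon-carbon double bond becomes a single bond; the steps of its class, steps that start from one molecule, taken from a public data set and computed anew, all share this pattern of bonds between the same elements. The class takes in which changing bonds share an atom and leaves out all else in a structure; in size the members go up to 10 non-hydrogen atoms.

So what molecule do you start from? It is an open chain, and O5 is the link in the middle of it, with C8 on one side and C9 on the other. C8 is an imine carbon: it carries a methyl group and a double bond to a nitrogen that bears one hydrogen. And C9? It also carries a methyl group, and it is double-bonded to C7, which carries one hydrogen and a hydroxyl group. Now you can name each change by its atoms. C8-C7 forms and C8-O5 breaks. C9-O5 rises to a double bond, and C9-C7 drops to a single bond. Where are the reacting atoms at the saddle point? C8, C7, C9 and O5 make up a ring of four atoms there. What do you have in the product? The new bond joins C8 to C7, and C7 is now a stereocentre, drawn with one configuration: it bears a hydrogen, a hydroxyl group, C8 and C9. C9 is now a ketone carbon, with O5 as its carbonyl oxygen.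

On geometries from B3LYP-D3(BJ)/def2-SVP throughout: electronic energies in the gas phase, with barriers from the minimum at the reactant end of the path. At B3LYP/def2-SVP this step's barrier is 64.3 kcal/mol, at B3LYP-D3(BJ)/def2-SVP 63.4 kcal/mol: a move by -0.9 kcal/mol. In its class, 82 steps computed alike, the same change comes to -0.6 kcal/mol in the median and to between -1.8 kcal/mol and -0.1 kcal/mol in eight of ten: this step lies inside that span. Here the allowance outweighs the class's median move, -0.6 kcal/mol; what carries over to a next step computed alike is the barrier at B3LYP/def2-SVP plus the class's median, with an allowance of 1.2 kcal/mol, as an estimate of the barrier at B3LYP-D3(BJ)/def2-SVP: it held in eight of ten or more of these steps. With nothing added this step's barriers at B3LYP/def2-SVP and at B3LYP-D3(BJ)/def2-SVP lie 0.9 kcal/mol apart; once the median is added the distance is 0.3 kcal/mol (the sum: 63.7 kcal/mol): within the allowance. This step is itself among the 82 steps counted.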